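On seeing `CC[CH:2]=[N+:8]=[N-:5].O=C(C(F)(F)F)[C:7]1=[CH:3]CCC1>>CC[C@H:2]1[N:8]=[N:5][C@H:3]2CCC[C@@:7]12C(=O)C(F)(F)F` the forecaster thought of C2 as the nucleophilic end of the diazo unit.

As drawn, from left to right, this step is a 1,3-dipolar cycloaddition of a diazo compound to an alkene.

Partner A is `CC[CH:2]=[N+:8]=[N-:5]`, which bears C2, N5 and N8, and partner B is `O=C([C:7]1=[CH:3]CCC1)C(F)(F)F`, which bears C3 and C7. C2 carries the ethyl group and one hydrogen, and N8 stands between C2 and the terminal nitrogen N5. C7 bears the trifluoroacetyl group and is joined to C3 by the double bond of a five-membered carbon ring. Two bonds form, C2-C7 and N5-C3. A new five-membered ring closes through C2, N8, N5, C3 and C7, while C7-C3 and C2-N8 each drop to a single bond. The carbon ring of partner B stays in the product as the second ring of the bicycle.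

How high should the barrier be? The forecaster reasoned that the trifluoroacetyl group should activate partner B. It reasoned that the main interaction should run from the filled orbital of partner A to the empty orbital of partner B. The forecaster judged C7 to be the less electrophilic end of the double bond, and it expected the contact between C2 and C7 to be less favorable on that account. The forecaster expected the ethyl group on C2 and the ring fusion to add further cost. It concluded that the barrier should stand above the usual price for a diazo compound with an activated partner.

What of the two distances at the saddle point? The forecaster reasoned that C2 should remain the most nucleophilic site and that the double bond should be polarized toward the carbonyl. It expected C2-C7 to be the more advanced bond and N5-C3 to lag.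

And the look of the saddle point? The forecaster pictured both distances as still remote from their final values. It concluded that the transition state should be early.

Now to the calculation, and first to the shape of the path. The path has a single stage, and its saddle point carries a single imaginary frequency of 382i cm-1. There the reacting atoms form a ring of five atoms, and the carbonyl group on C7 is s-trans, with its oxygen away from the double bond C7-C3. What does the imaginary mode do to the new bonds? Of the stretching of the two forming bonds in the imaginary mode, C2-C7 makes up 49%, and of the stretching of the two forming bonds in the imaginary mode, N5-C3 makes up 51%.

Take the carbon-carbon contact. The optimised structure has C2-C7 at 2.35 Å at the transition state. The forecast of 2.25 Å for C2-C7 was 0.10 Å too short, which counts as a hit.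

Next comes the contact from nitrogen to carbon, with N5-C3 at 2.06 Å. The forecast of 2.45 Å for N5-C3 was 0.39 Å too long.

Where do these two contacts end up? The product end has C2-C7 at 1.57 Å at the product end of the path and N5-C3 at 1.48 Å.

How high is the climb? Here the level is M06-2X/def2-TZVP//B3LYP-D3(BJ)/def2-SVP in the gas phase, energies are told in electronic energy and a barrier is measured from the separated molecules, save where something else is named. What does a change of surroundings do to it? At B3LYP-D3(BJ)/def2-SVP, in electronic energy, the SMD (solvation model based on density) continuum model of acetonitrile in place of the gas phase moves the barrier, counted from the separated molecules, by 0.2 kcal/mol: the two values count as about the same. At B3LYP-D3(BJ)/def2-SVP, in electronic energy, the SMD (solvation model based on density) continuum model of toluene in place of the gas phase moves the barrier, counted from the separated molecules, by 0.8 kcal/mol: the two values count as about the same.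

Then the height itself. The barrier in electronic energy above the separated molecules in the gas phase, always with the saddle point and the minima on both sides as optimised at B3LYP-D3(BJ)/def2-SVP, comes to 3.6 kcal/mol at B3LYP-D3(BJ)/def2-SVP, 2.4 kcal/mol at B3LYP-D3(BJ)/6-31G(d), 7.8 kcal/mol at B3LYP-D3(BJ)/def2-TZVP, 2.7 kcal/mol at PBE0-D3(BJ)/def2-SVP and 9.2 kcal/mol at M06-2X/def2-TZVP. The blind forecast of 15.0 kcal/mol for the barrier in electronic energy above the separated molecules at M06-2X/def2-TZVP//B3LYP-D3(BJ)/def2-SVP in the gas phase was 5.8 kcal/mol too high.

The drawn reaction as a whole comes with a -34.0 kcal/mol reaction energy at M06-2X/def2-TZVP//B3LYP-D3(BJ)/def2-SVP in the gas phase, in electronic energy, between the separate, relaxed molecules of the two sides.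

The last question is how far the bonds have come at the saddle point. Charges are IAO charges and bond orders are Wiberg bond orders in the IAO basis, at B3LYP-D3(BJ)/def2-SVP. The new bonds stand at a C2-C7 bond order of 0.28 at the transition state and an N5-C3 bond order of 0.41. The bonds of the starting molecules stand at a C2-N8 bond order of 1.30, a C7-C3 bond order of 1.39 and an N8-N5 bond order of 2.21. C2-C7 has covered 30% of the way to its product bond order, and N5-C3 has covered 41% of the way to its product bond order. The forecast that C2-C7 would be the more advanced bond does not hold: N5-C3 leads. The two forming bonds have made 35% of their change in bond order on average. The blind forecast that the transition state would be early holds: the saddle point is early.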